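A: Both paths start from one molecule, `OC/[C:1]([CH:3]=[CH2:2])=[CH:11]/[CH:7]=[CH:5]\[CH3:10]`, and in both the hydrogen H10 leaves the methyl carbon C10. That methyl group sits on C5. From there the chain runs on: C5 is double-bonded to C7, C7 is single-bonded to C11, and C11 is double-bonded to C1. C1 carries a hydroxymethyl group and a vinyl group.

B: What else do the two paths have in common, beyond the loss of H10-C10?

A: The chain itself. On both paths C10-C5 rises to a double bond and C7-C11 rises to a double bond, while C5-C7 drops to a single bond and C11-C1 drops to a single bond.

B: Then the fork lies in where H10 lands?

A: Yes. One path is the one-seven hydrogen shift to EZ-alkenes, `OC/[C:1]([CH:3]=[CH2:2])=[CH:11]/[CH:7]=[CH:5]\[CH3:10]>>OC[C:1](=[CH:3]/[CH3:2])/[CH:11]=[CH:7]\[CH:5]=[CH2:10]`. Count the carbons through the chain: C10, C5, C7, C11, C1, C3, C2, seven in all. H10-C2 forms at the vinyl terminus, C3-C2 drops to a single bond and C1-C3 rises to a double bond. The product, `[CH2:10]=[CH:5]/[CH:7]=[CH:11]\[C:1](=[CH:3]/[CH3:2])CO`, has a new methyl group at C2 and a methylene terminus at C10.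

B: And the other?

A: The one-five hydrogen shift to Z-alkene, `C=C/[C:1](CO)=[CH:11]\[CH:7]=[CH:5]/[CH3:10]>>C=C[C@H:1](CO)/[CH:11]=[CH:7]\[CH:5]=[CH2:10]`. H10 travels five carbons along the chain, from C10 to C1, and H10-C1 forms. The vinyl group stays as drawn. In the product, `[CH2:10]=[CH:5]/[CH:7]=[CH:11]\[C@H:1](C=C)CO`, C1 is bonded to the former H10, the hydroxymethyl group, the vinyl group and C11.

B: Two questions, then. What do the bonds to H10 look like at each transition state, and what barrier does each path have?

A: Lengths and bond orders both speak to the bonds, and by bond order is meant the Wiberg bond order in the IAO basis, at B3LYP-D3(BJ)/def2-SVP. The saddle point of the seven-carbon shift shows 1.37 Å for H10-C2 and 1.37 Å for H10-C10 at the transition state of the one-seven hydrogen shift to EZ-alkenes path. H10-C2 has covered 48% of the way to its product bond order, and H10-C10 has covered 51% of the way to its product bond order.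

B: And the five-carbon shift?

A: Its saddle point has 1.47 Å for H10-C1 and 1.42 Å for H10-C10 at the transition state of the one-five hydrogen shift to Z-alkene path. H10-C1 has covered 46% of the way to its product bond order, and H10-C10 has covered 52% of the way to its product bond order.

B: Now the energies. What barrier does each path have?

A: The convention comes with them: the level is ωB97M-V/def2-TZVP//B3LYP-D3(BJ)/def2-SVP in the gas phase, the energies are given in electronic energy and a barrier is counted from the reactant at its lowest located minimum, unless something else is named. In the calculation, from the one-seven hydrogen shift to EZ-alkenes path to the one-five hydrogen shift to Z-alkene path the barrier in electronic energy above the reactant at its lowest located minimum at ωB97M-V/def2-TZVP//B3LYP-D3(BJ)/def2-SVP in the gas phase goes up by 15.1 kcal/mol, from 28.4 kcal/mol to 43.5 kcal/mol.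

B: And the verdict between the two?

A: The one-seven hydrogen shift to EZ-alkenes path is favoured over the one-five hydrogen shift to Z-alkene path, of the paths computed.

B: What sets the two transition states apart? Start with the bond that both paths break.

A: H10-C10 at the transition state of the one-five hydrogen shift to Z-alkene path, 1.42 Å, is longer than that bond at the transition state of the one-seven hydrogen shift to EZ-alkenes path, 1.37 Å.

B: And the share of its change in bond order?

A: The share of its change in bond order that H10-C10 has made at the transition state of the one-seven hydrogen shift to EZ-alkenes path, 51%, and that at the transition state of the one-five hydrogen shift to Z-alkene path, 52%, are about the same.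

B: How do the two bonds to H10 stand within each transition state?

A: H10-C2 at the transition state of the one-seven hydrogen shift to EZ-alkenes path, 1.37 Å, and H10-C10, 1.37 Å, are about the same, and H10-C10 and H10-C2 are about equally far along at the transition state of the one-seven hydrogen shift to EZ-alkenes path. On the other path, H10-C10 at the transition state of the one-five hydrogen shift to Z-alkene path, 1.42 Å, is shorter than H10-C1, 1.47 Å.

B: Where does each transition state lie along its path?

A: The transition state is central in both paths.

B: What do the end points of the two paths give?

A: The reaction energy in electronic energy between the reactant and the product, each at its lowest located minimum at ωB97M-V/def2-TZVP//B3LYP-D3(BJ)/def2-SVP in the gas phase on the one-seven hydrogen shift to EZ-alkenes path, 1.8 kcal/mol, is lower than that on the one-five hydrogen shift to Z-alkene path, 4.3 kcal/mol.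

B: One check remains: what do the energies from the geometry optimisations themselves give for the two barriers?

A: The barrier in electronic energy above the reactant at its lowest located minimum at B3LYP-D3(BJ)/def2-SVP in the gas phase on the one-seven hydrogen shift to EZ-alkenes path, 22.8 kcal/mol, is lower than that on the one-five hydrogen shift to Z-alkene path, 42.3 kcal/mol.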